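A: The first structure is `C[C@@H](O)[C@H](N)C=O`, with labels `C[C@@H:6]([OH:4])[C@H:7](N)[CH:9]=[O:3]`. It is an open chain of four carbons with no ring. A methyl group stands on C6, and C6 also bears the hydroxyl oxygen O4. C7 bears the amino group. C9 is the aldehyde carbon, double-bonded to O3. C6 and C7 are both drawn as stereocentres.

B: State the bookkeeping before we use the labels for anything else.

A: Here is what a label is worth.

One atom, one label, from the first structure to the last: that is our bookkeeping. Among like atoms of a molecule the calculations do not say which one carries a label on. From the first structure to the last, by the labels: C9-O4, C6-C9 and C7-O3 are there at the end and were not at the start; C7-C9 and C6-O4 were there at the start and are not at the end.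

B: Which of these changes falls in which step? What stands between the two steps? How high is each barrier, and where does the chain come out in energy?

A: Take the first step whole. In step 1 C9-O4 forms and C7-C9 and C6-O4 break. On the drawing, C6, C7 and C9 are a run of three carbons, and O4 hangs on C6. At the saddle point the reacting atoms O4, C6, C7 and C9 form a ring of four atoms.

B: What does that give?

A: Two molecules, `C/C=C\N` and `O=CO`, with labels `C/[CH:6]=[CH:7]\N` and `[O:3]=[CH:9][OH:4]`. The latter is formic acid: C9 holds O4 as its hydroxyl oxygen, beside its double bond to O3. The former keeps the methyl group on C6 and the amino group on C7. C6-C7 rises to a double bond. The methyl and amino groups are drawn on one side of it.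

B: Does O4 change what it is drawn as?

A: It is a hydroxyl oxygen on both sides of this step. What differs is the carbon that bears it: C6 in the reactant, C9 in the product.

B: How far has each of the changing bonds come at the saddle point?

A: By bond order is meant the Wiberg bond order in the IAO basis, by charge the IAO charge, at B3LYP-D3(BJ)/def2-SVP on the data set's geometries. The optimised structure has C9-O4 at 1.62 Å and C7-C9 at 1.80 Å and C6-O4 at 2.00 Å at the saddle point of step 1. In bond orders it shows a C9-O4 bond order of 0.64, a C7-C9 bond order of 0.58 and a C6-O4 bond order of 0.34. For the remaining edge of that ring the calculation finds a C6-C7 bond order of 1.22.

B: And the energies?

A: The convention comes before any of them.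

At B3LYP-D3/TZVP in the gas phase, all energies are electronic energies, without zero-point or thermal corrections; a barrier counts from the side before its step, each molecule optimised on its own. The RGD1 data set reports no path followed from any of these saddle points at a DFT level: it tied each to its reaction by a trained classifier; the energies, at B3LYP-D3/TZVP, are the set's; the bond orders and charges, at B3LYP-D3(BJ)/def2-SVP on its geometries, are ours. The climb comes out as a barrier of 55.7 kcal/mol for step 1. Beside it stands a reaction energy of 3.0 kcal/mol for step 1. For the way back there is a reverse barrier of 52.6 kcal/mol for step 1.

B: The second step takes these two molecules as its reactants. Which atoms pair up?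

A: In step 2 C6-C9 and C7-O3 form. The two alkene carbons, C6 and C7, pair with the carbonyl atoms of formic acid, C9 and O3. At the saddle point these reacting atoms form a ring of four atoms.

B: Is anything given off?

A: Nothing. There are two molecules on the reactant side and one on the product side, `CC1C(N)OC1O`, with labels `C[CH:6]1[CH:9]([OH:4])[O:3][CH:7]1N`. It is a four-membered ring with one oxygen in it. Going round, the ring atoms are C6, C9, O3 and C7. C6 carries the methyl group, C9 the hydroxyl oxygen O4, C7 the amino group. C7-C6 drops to a single bond, and C9-O3 drops to a single bond. This structure is drawn without stereo marks.

B: Which of the two new bonds has come further at the saddle point?

A: The geometry there has C6-C9 at 1.64 Å and C7-O3 at 2.40 Å at the saddle point of step 2. The bond orders are a C6-C9 bond order of 0.77 and a C7-O3 bond order of 0.13. The two former double bonds show a C7-C6 bond order of 1.08 and a C9-O3 bond order of 1.28.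

B: And how high is this one?

A: Computed for it is a barrier of 32.4 kcal/mol for step 2. With it comes a reaction energy of 3.6 kcal/mol for step 2. The back reaction has a reverse barrier of 28.9 kcal/mol for step 2.

B: Now the two steps laid end to end. What may be said of that at all?

A: A caution stands in front.

The numbers do not say that a molecule would take this road: the data set holds each step as an entry of its own, and the joining is ours: one entry's product side is the next entry's reactant side, and its energies in the two entries agree within 0.05 kcal/mol.

B: Begin with the sides of the chain and where they lie.

A: In between we have the products of step 1 lying 3.0 kcal/mol above the starting molecule. This chain ends 6.6 kcal/mol above the starting molecule.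

B: Now the saddle points and the rises to them.

A: Judged by electronic energy, step 1 is the slowest step of this chain: its barrier, 55.7 kcal/mol, is the largest, and it is also the largest rise to any later saddle point. No point of this chain lies higher than the saddle point of step 1, 55.7 kcal/mol above the starting molecule. For the other saddle point: the products of step 1 lie 3.0 kcal/mol above the starting molecule; step 2's barrier is 32.4 kcal/mol; so its saddle point lies 35.4 kcal/mol above the starting molecule.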